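Six atoms form the ring in which the bonds change, and the whole reaction has to be seen before anything can be asked of them: `C[C:4](C)([NH:5][CH2:2][CH3:1])[CH3:3]>>C[C:4](C)=[CH2:3].[NH:5]=[CH2:2].[CH4:1]`. What exactly is in the starting material? `[CH3:1][CH2:2][NH:5][C:4](C)(C)[CH3:3]` has a nitrogen, N5, that carries one hydrogen and two carbons. One is C2, of an ethyl group whose methyl end is C1. The other is C4, which carries three methyl groups, and one of these is C3, with H3 among its hydrogens. The drawn products place the atoms: C4 and C3 sit in `[CH2:3]=[C:4](C)C`, C2 and N5 in `C=N`, C1 and H3 in `C`.

Which atoms make up the ring, then? Walk round it: H3, C3, C4, N5, C2, C1, and back to H3. Each link on that walk is a bond that changes. C1-H3 forms, and it is the one new bond. C3-H3 breaks, C4-N5 breaks and C2-C1 breaks. C4-C3 rises to a double bond, and C2-N5 rises to a double bond.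

So much the drawing gives. Three things remain open. Where on the path does the transition state lie? Do these bonds change together or one after the other? And how high is the climb?

To answer any of that, the terms must be pinned down. What follows is electronic energy at B3LYP-D3(BJ)/def2-SVP in the gas phase wherever nothing else is named, with each barrier counted from the minimum at the reactant end of the path. By bond order is meant the Wiberg bond order in the IAO basis. Now to the atoms. What has to be looked at is H3 between its two carbons, along with the two other bonds that must break. At 1% of the stretch of the path in which the bonds change the electronic energy at B3LYP-D3(BJ)/def2-SVP in the gas phase is 36.6 kcal/mol above the minimum at the reactant end of the path, with C1-H3 at 2.00 Å (bond order 0.02), C3-H3 at 1.09 Å (0.93), C4-N5 at 1.48 Å (0.97), C2-C1 at 1.96 Å (0.87).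

Where, then, is the top of the climb? The transition state lies at 47% of the stretch of the path in which the bonds change. A place on the path is one measure, and the bonds give another. Judged by how far the bond changes have come, the transition state is central. How high is that saddle point? The climb comes out as a 90.1 kcal/mol barrier in electronic energy above the minimum at the reactant end of the path at B3LYP-D3(BJ)/def2-SVP in the gas phase, and beside it stands a 97.9 kcal/mol barrier in electronic energy above the minimum at the reactant end of the path at ωB97M-V/def2-TZVP//B3LYP-D3(BJ)/def2-SVP in the gas phase.

Now the sequence, which a height alone leaves open. Does the path break up into separate stages? The path runs in one stage. The timing of the individual bonds still has to be checked, and the two bonds to H3 are the pair to take up now. Along the path C3-H3 and C1-H3 change together. Where on the stretch does each of them stand? C3-H3 is half changed at 44% of the stretch of the path in which the bonds change, and C1-H3 is half changed at 45% of that stretch. And the other two bonds? C2-C1 is half changed at 39% of that stretch, and C4-N5 is half changed at 71% of that stretch. How does C4-N5 compare with each of the other three along the path? Along the path C1-H3 changes before C4-N5. Along the path C4-N5 lags behind C3-H3, and along the path C4-N5 lags behind C2-C1. And at the saddle point itself, where does C4-N5 stand against them? At the transition state, C4-N5 is less advanced than C1-H3. C3-H3 is further along than C4-N5 at the transition state, and C2-C1 is further along than C4-N5 at the transition state.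

The same four bonds need one more look.  At 50% of the stretch of the path in which the bonds change the electronic energy at B3LYP-D3(BJ)/def2-SVP in the gas phase is 89.2 kcal/mol above the minimum at the reactant end of the path, with C1-H3 at 1.22 Å (bond order 0.70), C3-H3 at 1.65 Å (0.25), C4-N5 at 1.59 Å (0.76), C2-C1 at 2.48 Å (0.17). The point at 50% of that stretch is not the path's end: its energy stands 57.0 kcal/mol above the minimum at the product end of the path. Next comes a reaction energy in electronic energy between the minima at the two ends of the path at B3LYP-D3(BJ)/def2-SVP in the gas phase that comes to 32.2 kcal/mol.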